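Notes to self, reading the drawing of `CN=[C:6]=[N:7]C.COc1ccc([C:8](=[O:3])[OH:4])cc1>>C/N=[C:6](/[NH:7]C)[O:3][C:8](c1ccc(OC)cc1)=[O:4]`: C6 is the central carbon of the carbodiimide, with a double bond to N7 and a double bond to the other nitrogen, and each of those two nitrogens carries one methyl group. C6 has no hydrogen on it. In the other molecule, C8 is the carboxyl carbon of a benzoic acid, bonded to the ring, to O3 by a double bond and to O4 by a single bond; H4 sits on O4, and a methoxy group stands para to C8 on the ring.

As drawn, from left to right, this step is an addition of a carboxylic acid to a carbodiimide over a ring of six, giving the O-acylisourea.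

Two molecules on one side, one on the other. On the product side, C6-O3 is a new bond and N7-H4 is a new bond, while O4-H4 is gone: H4 passes from O4 to N7. Worth noting which oxygen is which. O3, the carbonyl oxygen of the acid, is the one that ends up on C6; O4, the hydroxyl oxygen, ends up as the carbonyl oxygen of the product. C8-O4 rises to a double bond and O3-C8 drops to a single bond. N7-C6 drops to a single bond as well. In the product C6 has three neighbours: N7, O3 and the methyl-bearing nitrogen, to which it is double-bonded. N7 carries C6, the former H4 and its methyl group. O3 bridges C6 and C8.

The energies are electronic, in the gas phase; the geometries come from B3LYP-D3(BJ)/def2-SVP and stay the same at both levels; each reaction energy is taken between the separate, relaxed molecules of the two sides. For this step the calculation gives a reaction energy of -21.4 kcal/mol at B3LYP-D3(BJ)/def2-SVP and of -19.2 kcal/mol at ωB97M-V/def2-TZVP: a shift of +2.2 kcal/mol. In this class, with 49 steps counted, the median shift is +2.3 kcal/mol and eight of ten fall between +2.0 kcal/mol and +3.1 kcal/mol; among those counted, this step lies inside that span. With a further step of this class in hand, the estimate of the reaction energy at ωB97M-V/def2-TZVP is the value at B3LYP-D3(BJ)/def2-SVP plus 2.3 kcal/mol, allowing 0.8 kcal/mol, as far as that span reaches from the median; that margin is on the change of level alone. This step by the rule: -21.4 kcal/mol plus 2.3 kcal/mol comes to -19.1 kcal/mol, against -19.2 kcal/mol at ωB97M-V/def2-TZVP, a gap of 0.1 kcal/mol, inside the margin.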